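I start where the forecaster started. It could see the structures, the bonds that change, the level and the medium. It could see no number from the calculation: no length, no energy, no charge. I write the step down and read it as drawn: `N[CH:3]=[O:5].C=[CH:9][N:7](N)[NH2:2]>>C=[CH:9][CH:3](N)[OH:5].[H]/[N:2]=[N:7]\N`.

Partner A is `C=[CH:9][N:7](N)[NH2:2]`, which bears H2, N2, N7 and C9, and partner B is `N[CH:3]=[O:5]`, which bears C3 and O5.

I walk round the reacting atoms: O5, H2, N2, N7, C9, C3, and back to O5. That is a ring of six atoms. N2-H2 breaks and H2-O5 forms. N7-C9 breaks and C9-C3 forms. N7-N2 rises to a double bond. C3-O5 drops to a single bond. The vinyl group passes from N7 to C3, and C9 stays its point of attachment.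

Now the forecaster's reasoning, one step at a time. The forecaster reasoned that partner B would be a poor acceptor. It reasoned that the amino group on C3 would push density into the carbonyl. The forecaster concluded that C3 would resist the approaching C9. It thought that the carbon-carbon bond would be only partly made at the saddle. It judged N7-C9 to be a strong bond. It argued that breaking this bond with the hydrogen in flight would cost a good deal. From that cost it inferred a figure for the barrier. It expected the hydrogen transfer to run ahead of the heavy atoms. It pictured C9-C3 as far from a formed bond at the saddle. It pictured N2-H2 as clearly stretched. It concluded that the structure as a whole would be central.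

I turn to the calculation. The optimised saddle point carries a single imaginary frequency of 587i cm-1. The path has a single stage.

I take the new carbon-carbon bond now. The path finishes with C9-C3 measuring 1.52 Å at the product end of the path. The saddle point has C9-C3 measuring 2.13 Å at the transition state. The forecast of 2.15 Å for C9-C3 is 0.02 Å longer than the calculated value and counts as a hit.

Next, the hydrogen on N2. The path starts with N2-H2 measuring 1.02 Å at the reactant end of the path. The saddle point has N2-H2 measuring 1.11 Å at the transition state. The forecast of 1.25 Å for N2-H2 is 0.14 Å longer than the calculated value.

Two bonds of the ring remain to measure. The saddle point has H2-O5 measuring 1.43 Å, and the path finishes with H2-O5 measuring 0.98 Å at the product end of the path. On the other side of the ring, the path starts with N7-C9 measuring 1.39 Å at the reactant end of the path, and the saddle point has N7-C9 measuring 2.31 Å at the transition state.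

How high is the climb? One convention comes here: unless something else is named, an energy here is an electronic energy at ωB97M-V/def2-TZVP on geometries from B3LYP-D3(BJ)/def2-SVP in the gas phase, and a barrier is counted from the complex of the two partners. In the calculation, on the geometries optimised at B3LYP-D3(BJ)/def2-SVP, the saddle point's and those of the minima on both sides, the barrier in electronic energy above the complex of the two partners in the gas phase comes to 67.6 kcal/mol at B3LYP-D3(BJ)/def2-SVP, 76.4 kcal/mol at M06-2X/def2-TZVP and 76.7 kcal/mol at ωB97M-V/def2-TZVP. The blind forecast of 35.0 kcal/mol for the barrier in electronic energy above the complex of the two partners at ωB97M-V/def2-TZVP//B3LYP-D3(BJ)/def2-SVP in the gas phase lies 41.7 kcal/mol under the calculated value. Next comes a 12.7 kcal/mol reaction energy in electronic energy between the minima at the two ends of the path at ωB97M-V/def2-TZVP//B3LYP-D3(BJ)/def2-SVP in the gas phase.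

Now I look at the electrons, with one more convention: by bond order is meant the Wiberg bond order in the IAO basis, by charge the IAO charge, at B3LYP-D3(BJ)/def2-SVP. Does charge pass between the partners? Partner A has given up 0.12 e of charge at the transition state, and partner B has taken up 0.12 e of charge at the transition state. On the orbitals, the gap from the HOMO of partner A to the LUMO of partner B at B3LYP-D3(BJ)/def2-SVP, 6.3 eV, is smaller than the gap from the HOMO of partner B to the LUMO of partner A at B3LYP-D3(BJ)/def2-SVP, 7.7 eV. I check the vinyl carbon as well. The path starts with -0.06 e on C9 at the reactant end of the path, and the saddle point has -0.30 e on C9 at the transition state.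

Then the bond orders, pair by pair. The bond order of N7-C9 at the transition state, 0.29, is smaller than that of N2-H2, 0.65. The bond order of C9-C3 at the transition state, 0.38, is larger than that of H2-O5, 0.24. The ring's remaining two bonds carry an N7-N2 bond order of 1.42 at the transition state and a C3-O5 bond order of 1.42.

How far has each bond come? N7-C9 has made 75% of its change in bond order, and C9-C3 has made 39% of its change in bond order. N2-H2 has made 28% of its change in bond order, and H2-O5 has made 26% of its change in bond order. The blind forecast that the hydrogen transfer would run ahead of the heavy atoms does not hold: by this measure the transfer lags behind them. At the transition state, N7-C9 is further along than C9-C3. At the transition state, N2-H2 and H2-O5 are about equally far along. On average the four forming and breaking bonds stand at 42% of their change in bond order at the transition state. The blind forecast that the transition state would be central holds: this is a central transition state.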